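`CS(=O)(=O)[C:6]([CH:9]=[CH2:8])=[CH2:7].N#C/[CH:4]=[CH:5]/C#N`

Six carbons make up the ring in which everything happens here: C8, C9, C6 and C7 from the diene `[CH2:8]=[CH:9][C:6](=[CH2:7])S(C)(=O)=O`, and C4 and C5 from the dinitrile `N#C/[CH:4]=[CH:5]/C#N`. At the saddle point these reacting atoms form a ring of six. The diene carries a methylsulfonyl group on C6, an inner carbon, and both of its ends, C8 and C7, are plain methylene carbons. The alkene partner has one cyano group on C4 and one on C5, placed trans across the double bond.

Reading the drawn structures, C8-C4 forms and C7-C5 forms, which closes the cyclohexene `CS(=O)(=O)[C:6]1=[CH:9][CH2:8][C@@H:4](C#N)[C@H:5](C#N)[CH2:7]1`. Inside the old diene, C8-C9 drops to a single bond and C6-C7 drops to a single bond, while C9-C6 rises to a double bond. C4-C5 drops to a single bond as well, and the two cyano groups end up on neighbouring ring carbons. The whole step, with its labels, is `CS(=O)(=O)[C:6]([CH:9]=[CH2:8])=[CH2:7].N#C/[CH:4]=[CH:5]/C#N>>CS(=O)(=O)[C:6]1=[CH:9][CH2:8][C@@H:4](C#N)[C@H:5](C#N)[CH2:7]1`.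

What a chemist planning this cycloaddition wants to know is plain. How high is the barrier? And how far does the answer depend on the method that was asked?

A word on conventions comes before any energy: the level is B3LYP-D3(BJ)/def2-SVP in the gas phase and the energies are given in electronic energy, unless something else is named; a barrier is counted from the separated molecules. The saddle point and the minima on both sides were optimised once, and the other methods only re-evaluate the energy on those structures.

For the climb from the two free partners, the calculation finds a barrier of 10.2 kcal/mol in electronic energy above the separated molecules at B3LYP-D3(BJ)/def2-SVP in the gas phase. The product side of the same treatment shows a reaction energy in electronic energy between the separate, relaxed molecules of the two sides at B3LYP-D3(BJ)/def2-SVP in the gas phase that comes to -47.2 kcal/mol.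

Next comes the related method with another basis set and no dispersion term in its name, for which the result is a barrier of 20.0 kcal/mol in electronic energy above the separated molecules at B3LYP/6-31G(d)//B3LYP-D3(BJ)/def2-SVP in the gas phase. Put as a difference, set against B3LYP-D3(BJ)/def2-SVP, B3LYP/6-31G(d)//B3LYP-D3(BJ)/def2-SVP raises the barrier, counted from the separated molecules, by 9.7 kcal/mol, both in electronic energy in the gas phase. For ring formation as a whole, it has a reaction energy in electronic energy between the separate, relaxed molecules of the two sides at B3LYP/6-31G(d)//B3LYP-D3(BJ)/def2-SVP in the gas phase that comes to -38.3 kcal/mol.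

The third method comes next, and for this saddle point it returns a barrier of 14.2 kcal/mol in electronic energy above the separated molecules at M06-2X/6-311+G(d,p)//B3LYP-D3(BJ)/def2-SVP in the gas phase. Its value for the overall change is a reaction energy in electronic energy between the separate, relaxed molecules of the two sides at M06-2X/6-311+G(d,p)//B3LYP-D3(BJ)/def2-SVP in the gas phase that comes to -51.0 kcal/mol. As for the difference in the climb, set against B3LYP-D3(BJ)/def2-SVP, M06-2X/6-311+G(d,p)//B3LYP-D3(BJ)/def2-SVP raises the barrier, counted from the separated molecules, by 4.0 kcal/mol, both in electronic energy in the gas phase.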